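The azide `Clc1ccc([N:7]=[N+:2]=[N-:8])cc1` carries a chlorophenyl ring on N7, with N2 in the middle of the nitrogen chain and N8 bare at its end. The alkyne `OC[C:1]#[CH:6]` carries a hydroxymethyl group on C1, and C6 holds a hydrogen atom. Each molecule thus has two unlike ends, and the two molecules can meet in two orientations.

Which bonds does each orientation make? The path named substituted carbon at terminal nitrogen is drawn as `Clc1ccc([N:7]=[N+:2]=[N-:8])cc1.OC[C:1]#[CH:6]>>OC[c:1]1[n:8][n:2][n:7](-c2ccc(Cl)cc2)[cH:6]1`. Here N7-C6 forms and N8-C1 forms, and the product is `OC[c:1]1[cH:6][n:7](-c2ccc(Cl)cc2)[n:2][n:8]1`. In that ring the nitrogen with the aryl group stands beside the carbon with the hydrogen atom. On the path named substituted carbon at substituted nitrogen, N7-C1 forms and N8-C6 forms, and the product is `OCc1cnnn1-c1ccc(Cl)cc1`. In this ring the carbon with the hydroxymethyl group stands beside the nitrogen with the aryl group. Each path forms two new bonds, and the paths differ in which nitrogen meets which carbon.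

What might the structures alone lead one to expect? The forecaster reasoned that the two orientations would be almost balanced electronically. It argued that the hydroxymethyl group would be too mild for either orbital pairing to dominate. It thought that bringing C1 up to N7 would force the aryl ring to twist, at a cost in distortion energy. It thought that C1 could approach the bare N8 on the other path, with the aryl ring at the far end of the azide. The forecaster expected that the substituted carbon at terminal nitrogen path would have the lower barrier, and it guessed a definite size for the gap.

What follows is electronic energy at ωB97M-V/def2-TZVP on geometries from B3LYP-D3(BJ)/def2-SVP in the gas phase, with each barrier counted from the separated molecules, wherever nothing else is named. The blind forecast that the substituted carbon at terminal nitrogen path would have the lower barrier does not hold: the barrier in electronic energy above the separated molecules at ωB97M-V/def2-TZVP//B3LYP-D3(BJ)/def2-SVP in the gas phase on the substituted carbon at terminal nitrogen path, 18.7 kcal/mol, is higher than that on the substituted carbon at substituted nitrogen path, 17.6 kcal/mol. On the size of the gap, the blind forecast of 1.5 kcal/mol for the gap by which the substituted carbon at terminal nitrogen path would lie below the other, both barriers taken in electronic energy above the separated molecules at ωB97M-V/def2-TZVP//B3LYP-D3(BJ)/def2-SVP in the gas phase, came out 2.6 kcal/mol too large.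

How far apart do the two barriers stand? Side by side, the barrier in electronic energy above the separated molecules at ωB97M-V/def2-TZVP//B3LYP-D3(BJ)/def2-SVP in the gas phase of the substituted carbon at substituted nitrogen path lies 1.1 kcal/mol below that of the substituted carbon at terminal nitrogen path. For the fork as drawn, the substituted carbon at substituted nitrogen path is favoured over the substituted carbon at terminal nitrogen path, of the paths computed.

Next come the transition states themselves. By bond order is meant the Wiberg bond order in the IAO basis, at B3LYP-D3(BJ)/def2-SVP. How far has each forming bond come? N7-C6 has made 22% of its change in bond order at the transition state of the substituted carbon at terminal nitrogen path, and N8-C1 has made 23% of its change in bond order. At the transition state of the substituted carbon at terminal nitrogen path, N8-C1 and N7-C6 are about equally far along. Now the other orientation. N7-C1 has made 20% of its change in bond order at the transition state of the substituted carbon at substituted nitrogen path, and N8-C6 has made 25% of its change in bond order.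

Do the two transition states differ in overall progress? The mean share of their change in bond order that the two forming bonds have made at the transition state of the substituted carbon at terminal nitrogen path, 22%, and that at the transition state of the substituted carbon at substituted nitrogen path, 22%, are about the same. As for the balance between the two forming bonds, the synchronicity at the transition state of the substituted carbon at terminal nitrogen path, 0.97, is larger than that at the transition state of the substituted carbon at substituted nitrogen path, 0.90. And where on the path do the two saddle points stand? The transition state is early in both paths.

What of the two products? The reaction energy in electronic energy between the separate, relaxed molecules of the two sides at ωB97M-V/def2-TZVP//B3LYP-D3(BJ)/def2-SVP in the gas phase on the substituted carbon at terminal nitrogen path, -73.4 kcal/mol, and that on the substituted carbon at substituted nitrogen path, -73.6 kcal/mol, are about the same. Last comes the level of the geometries themselves, where the barrier in electronic energy above the separated molecules at B3LYP-D3(BJ)/def2-SVP in the gas phase on the substituted carbon at substituted nitrogen path, 10.0 kcal/mol, is lower than that on the substituted carbon at terminal nitrogen path, 11.9 kcal/mol.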